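The 1,3-dioxolan-2-yl member: `F[B-:4](F)([CH2:5][CH:8]=[CH2:1])[N+:2](C1OCCO1)=[CH2:6]>>F[B:4](F)[N:2](C1OCCO1)[CH2:6][CH2:1][CH:8]=[CH2:5]`

The isopropyl member: `CC(C)[N+:2]([B-:4](F)(F)[CH2:5][CH:8]=[CH2:1])=[CH2:6]>>CC(C)[N:2]([B:4](F)F)[CH2:6][CH2:1][CH:8]=[CH2:5]`

Taken from left to right as drawn, each of the two reactions is a transfer of the allyl group from boron to the imine carbon within the adduct of an allylborane with an imine, over a ring of six, giving an aminoborane.

Both reactions share one frame, and the atom labels mean the same thing in each. In the 1,3-dioxolan-2-yl member and the isopropyl member alike, the left-hand side is a single molecule. B4 carries two fluorines and a three-carbon chain made of C5, C8 and C1, with the chain attached through C5 and a double bond between C8 and C1. B4 is also bonded to N2, and N2 is double-bonded to the methylene carbon C6. The drawing puts a positive charge on N2 and a negative charge on B4.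

The right-hand side is again a single molecule, now with neither formal charge. The new bond is C1-C6, which ties the chain to C6. The bond that is gone is C5-B4, so boron no longer holds the chain. C8-C5 rises to a double bond, while C1-C8 and N2-C6 each drop to a single bond.

The one group that is changed sits on N2. In the 1,3-dioxolan-2-yl member it is a five-membered ring with two oxygens, attached through the ring carbon between them. In the isopropyl member it is a carbon bearing two methyl groups, attached through that carbon. On both sides of each reaction, the group stands directly on N2, an atom whose bond to C6 changes.

Right-hand side less left-hand side, taken between the reactant and the product, each at its lowest located minimum: that is either member's reaction energy; the reaction energies compared are electronic ones, for the gas phase; at neither level is a structure relaxed again: reactants and products stand as optimised at B3LYP-D3(BJ)/def2-SVP; lower means further towards the negative; at 1.0 kcal/mol or less apart, two reaction energies are too close to call.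

The reaction energies at B3LYP-D3(BJ)/def2-SVP are -29.6 kcal/mol (the 1,3-dioxolan-2-yl member) and -25.1 kcal/mol (the isopropyl member), so that the 1,3-dioxolan-2-yl member lies 4.5 kcal/mol lower.

At ωB97M-V/def2-TZVP, -29.5 kcal/mol is computed as the reaction energy of the 1,3-dioxolan-2-yl member, -25.1 kcal/mol as that of the isopropyl member; the 1,3-dioxolan-2-yl member's reaction energy is the lower of the two, by 4.4 kcal/mol.

The isopropyl member's reaction energy less the 1,3-dioxolan-2-yl member's equals the energy of an exchange on paper, in which the isopropyl member's reaction runs forwards and the 1,3-dioxolan-2-yl member's backwards.

The shifts from B3LYP-D3(BJ)/def2-SVP to ωB97M-V/def2-TZVP are +0.1 kcal/mol (the 1,3-dioxolan-2-yl member) and 0.0 kcal/mol (the isopropyl member); the difference reads +4.5 kcal/mol at B3LYP-D3(BJ)/def2-SVP and +4.4 kcal/mol at ωB97M-V/def2-TZVP and so changes by 0.1 kcal/mol.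

From 134 reactions of this class 182 pairs were formed and counted: the median shift of a reaction energy is 0.6 kcal/mol in size, the median change of a difference 0.6 kcal/mol; eight in ten differences change by 1.0 kcal/mol or less; of 102 pairs with a lower member at B3LYP-D3(BJ)/def2-SVP, that member is still the lower at ωB97M-V/def2-TZVP in 89, the other one in none, and the call is too close in 13; this pair is one of the pairs counted for the class.

Looking ahead to the next pair of this class, carry the difference at B3LYP-D3(BJ)/def2-SVP over unchanged; eight times out of ten the difference at ωB97M-V/def2-TZVP lies within 1.0 kcal/mol of that; in 89 of the 102 ranked pairs the lower member stays the same; in this class one reaction energy alone shifts no more than a difference changes: 0.6 kcal/mol against 0.6 kcal/mol in the median; whether either level is right in itself, these counts do not say.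

Held against that rule, this pair's difference changes by 0.1 kcal/mol, within the rule's 1.0 kcal/mol; at B3LYP-D3(BJ)/def2-SVP as at ωB97M-V/def2-TZVP, the lower reaction energy belongs to the 1,3-dioxolan-2-yl member.

How often such an estimate holds was counted on some computed cases of the class; for further cases it may hold less often.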